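The forecaster could see the two starting molecules, the ring they give and the bonds that change, and it could see no number from the calculation. The step as drawn is `CO/[CH:6]=[CH:7]/[CH:9]=[O:2].CC(C)O[CH:1]=[CH2:4]>>CO[C@@H:6]1[CH:7]=[CH:9][O:2][C@@H:1](OC(C)C)[CH2:4]1`. The step drawn here, read from left to right, is a hetero-Diels-Alder reaction of a heterodiene with an alkene. Partner A is `CO/[CH:6]=[CH:7]/[CH:9]=[O:2]`, which bears O2, C6, C7 and C9, and partner B is `[CH2:4]=[CH:1]OC(C)C`, which bears C1 and C4.

Reading the drawing, C6 carries the methoxy group, C9 is the aldehyde carbon with O2 on it, C1 carries the isopropoxy group and C4 is the methylene end. Two bonds form, C6-C4 and O2-C1, and they close a six-membered ring of O2, C1, C4, C6, C7 and C9. C7-C9 rises to a double bond in that ring, while C6-C7, C9-O2 and C4-C1 each drop to a single bond.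

The forecaster reasoned that partner A would be the electrophile and partner B the nucleophile. It expected the strongest contact between C6 and C4. The forecaster thought the methoxy group on C6 would weaken partner A as an electrophile and raise the barrier. It guessed a figure for that barrier from this. The forecaster reasoned that the isopropoxy group on C1 would ease a positive charge there and let O2-C1 stay long. It expected C6-C4 to be the shorter of the two distances at the transition state. It concluded that the transition state would come early, since the ring would still be open at the oxygen end.

The geometry comes next. In the optimised structure the saddle point has C6-C4 at 1.96 Å at the transition state. The forecast of 2.08 Å for C6-C4 turned out 0.12 Å too long, which counts as a hit. The oxygen end shows O2-C1 at 2.24 Å. The forecast of 2.60 Å for O2-C1 turned out 0.36 Å too long. For scale, the closed ring has C6-C4 at 1.54 Å at the product end of the path and O2-C1 at 1.43 Å.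

Now the look of the saddle point. By bond order is meant the Wiberg bond order in the IAO basis, by charge the IAO charge, at B3LYP-D3(BJ)/def2-SVP. The two new bonds carry a bond order of 0.52 for C6-C4 at the transition state and a bond order of 0.21 for O2-C1. C6-C4 stands at 53% of its change in bond order, and O2-C1 stands at 24% of its change in bond order. On average the two forming bonds stand at 38% of their change in bond order. The blind forecast that the transition state would be early holds: the saddle point is early. The motion over the top has a single imaginary frequency of 521i cm-1, and C6-C4 makes up 83% of the stretching of the two forming bonds in the imaginary mode.

The old framework of partner A shows a bond order of 1.43 for C7-C9 at the transition state, a bond order of 1.25 for C6-C7 and a bond order of 1.48 for C9-O2. The old double bond of partner B shows a bond order of 1.35 for C4-C1.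

Across the pair, partner B has given up 0.28 e of charge at the transition state, and partner A has taken up 0.28 e of charge at the transition state. The atoms of the second new bond deserve a look. Compare C1 with a charge of 0.08 e at the reactant end of the path with C1 with a charge of 0.19 e at the transition state. Compare O2 with a charge of -0.44 e at the reactant end of the path with O2 with a charge of -0.52 e at the transition state.

Orbitals and energies remain. What follows is electronic energy at ωB97M-V/def2-TZVP on geometries from B3LYP-D3(BJ)/def2-SVP in the gas phase, with each barrier counted from the separated molecules, wherever nothing else is named. On the orbital side, the gap from the HOMO of partner B to the LUMO of partner A at B3LYP-D3(BJ)/def2-SVP, 4.7 eV, is smaller than the gap from the HOMO of partner A to the LUMO of partner B at B3LYP-D3(BJ)/def2-SVP, 7.5 eV. Closing the ring brings a reaction energy that comes to -26.9 kcal/mol in electronic energy between the separate, relaxed molecules of the two sides at ωB97M-V/def2-TZVP//B3LYP-D3(BJ)/def2-SVP in the gas phase. The climb to the saddle point comes out as a 20.3 kcal/mol barrier in electronic energy above the separated molecules at ωB97M-V/def2-TZVP//B3LYP-D3(BJ)/def2-SVP in the gas phase. The blind forecast of 20.0 kcal/mol for the barrier in electronic energy above the separated molecules at ωB97M-V/def2-TZVP//B3LYP-D3(BJ)/def2-SVP in the gas phase turned out 0.3 kcal/mol too low, which counts as a hit.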